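For the step `C[C:3]([CH:10]=[CH2:7])([O:1][c:6]1c(cc2c(c(C)o[c:9]2[cH:5]1)C(=O)OCC)O)C>>O(C(=O)c1c2[c:9]([C@@H:5]([CH2:7][CH:10]=[C:3](C)C)[C:6](C(O)=C2)=[O:1])oc1C)CC`, how large is the barrier, and how long are C7-C5 and C3-O1 at the transition state?

The forecaster reasoned that the loss of the aromatic ring should make this step costly. This is the Claisen rearrangement of an allyl aryl ether. Let us read the drawing together, slowly. In the reactant, O1 joins ring carbon C6 to C3, and C3 bears two methyl groups and the vinyl unit of C10 and C7. Beside C6 stands C5, a ring carbon with one hydrogen, and C5 is bonded to C9, which carries the furan oxygen. In the product, C5 is bonded to C7, C6 is a carbonyl carbon with O1 as its oxygen, C3 is doubly bonded to C10, and C7-C10 has become a single bond. So C7-C5 forms and C3-O1 breaks.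

The forecaster reasoned that several features should reduce the cost. It thought that the two methyl groups on C3 would weaken the breaking carbon-oxygen bond. It thought that they would also stabilise a positive, allyl-like character at C3. The forecaster expected the trisubstituted alkene of the product to help as well. It reasoned that the furan oxygen would donate electron density toward C5 through C9, and that attack at C5 should be favoured. The neighbouring hydroxyl group was thought to add some donation. The remote ester group was expected to matter little. For the transition state, the forecaster reasoned that the tertiary centre at C3 would let C3-O1 stretch well beyond a normal single bond. It expected C7-C5 to remain long at that point.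

Now let us turn to the calculation. Behind energies and geometries stands OrbMol v2, which is a neural network potential. Gas-phase electronic energy is meant, counted from the path's first minimum, unless noted. This step has a barrier of 28.7 kcal/mol. The blind forecast of 29.0 kcal/mol for the barrier was 0.3 kcal/mol too high. For the balance of the two sides, the calculation gives a 1.9 kcal/mol reaction energy between the path's two minima. The path was traced from one starting conformer.

How far have the bonds changed at the transition state? Wiberg bond orders were taken from GFN2-xTB. The saddle point has a C7-C5 bond order of 0.30 at the transition state and a C3-O1 bond order of 0.25. Around C5, the same structure shows a C6-C5 bond order of 1.22 and a C5-C9 bond order of 1.25. Beside them it has an O1-C6 bond order of 1.43. In the unit of C3, C10 and C7, the computed structure has a C10-C3 bond order of 1.40 and a C7-C10 bond order of 1.51.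

Now the lengths you asked about, one bond at a time. The reactant has a C3-O1 length of 1.46 Å in the path's first minimum. The saddle point has C3-O1 at 2.15 Å at the saddle. The guess of 2.30 Å for C3-O1 lay 0.15 Å too long. On the side of the new bond, the product has C7-C5 at 1.57 Å at the product end. The saddle point has a C7-C5 separation of 2.22 Å at the saddle point. The forecast of 2.50 Å for C7-C5 came out 0.28 Å too long. The potential was fitted to ωB97M-V with def2-TZVPD. The energy of the saddle point was lowered by three tenths of a kcal/mol, a correction fitted to DFT on related steps.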